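Question: for the step `c1ccc([CH:5]=[N+:7]=[N-:2])cc1.FC(F)(F)OC[C:3]#[CH:9]>>FC(F)(F)OC[C:3]1=[CH:9][C@@H:5](c2ccccc2)[N:7]=[N:2]1`, how high is the barrier, how long are the two forming bonds at the transition state, and where on the path does that transition state lie?

What the forecaster could see was the structures, the bonds that change, the level and the medium; what it could not see was any number of the calculation. As drawn, from left to right, this step is a 1,3-dipolar cycloaddition of a diazo compound to an alkyne. Partner A is `[N-:2]=[N+:7]=[CH:5]c1ccccc1`, which bears N2, C5 and N7, and partner B is `[CH:9]#[C:3]COC(F)(F)F`, which bears C3 and C9. As drawn, C5 bears the phenyl group, N2 is the terminal nitrogen, C3 bears the methylene group with its trifluoromethoxy group, and C9 is the terminal alkyne carbon. Two bonds form, C5-C9 and N2-C3, and the product carries a five-membered ring with the phenyl group on C5.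

The forecaster reasoned that the phenyl group would raise the filled frontier orbital of the dipole. It expected donation from C5 into the empty orbital of the alkyne to be the main interaction. The forecaster argued that the trifluoromethoxymethyl group would polarize the alkyne and make C9 the better acceptor. Both effects should bring C5 and C9 into closer contact than N2 and C3 at the transition state. The forecaster reasoned that two pi bonds would become two sigma bonds in a strongly exothermic step. It concluded that the transition state should lie early on the coordinate. The forecaster thought the barrier should stand below that of an unactivated alkyne. It also expected that barrier to stand above that of a strongly electron-poor alkyne.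

The optimised saddle point has a single imaginary frequency of 440i cm-1. Along the path the bonds change in one stage. For the carbon-carbon contact the optimised structure shows C5-C9 measuring 2.20 Å at the transition state. The forecast of 2.22 Å for C5-C9 is 0.02 Å longer than the calculated value and counts as a hit. The nitrogen-carbon contact comes out with N2-C3 measuring 2.35 Å. The forecast of 2.50 Å for N2-C3 is 0.15 Å longer than the calculated value and counts as a hit. The closed ring then has C5-C9 measuring 1.49 Å at the product end of the path and N2-C3 measuring 1.43 Å.

Lengths alone leave open where the saddle point lies on the path, and bond orders speak to that. The charges are IAO charges and the bond orders are of Wiberg's kind, in the IAO basis, at B3LYP-D3(BJ)/def2-SVP. The saddle point carries a bond order of 0.32 for C5-C9 at the transition state and a bond order of 0.23 for N2-C3. C5-C9 stands at 31% of its change in bond order, and N2-C3 stands at 21% of its change in bond order. On average the two forming bonds stand at 26% of their change in bond order. The blind forecast that the transition state would be early holds: the transition state is early.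

The energies come next. The setting, unless another is named: electronic energy with zero-point energy, ωB97M-V/def2-TZVP//B3LYP-D3(BJ)/def2-SVP, the gas phase, with a barrier measured from the complex of the two partners. The overall step comes out with a -47.4 kcal/mol reaction energy in electronic energy with zero-point energy between the minima at the two ends of the path at ωB97M-V/def2-TZVP//B3LYP-D3(BJ)/def2-SVP in the gas phase. Reaching the saddle point costs 16.7 kcal/mol of electronic energy to distort partner A into its transition-state shape at B3LYP-D3(BJ)/def2-SVP in the gas phase. Partner B takes 8.2 kcal/mol of electronic energy to distort partner B into its transition-state shape at B3LYP-D3(BJ)/def2-SVP in the gas phase. Against these stands an electronic interaction energy of -15.2 kcal/mol between the two distorted partners at the transition state at B3LYP-D3(BJ)/def2-SVP in the gas phase. On the geometries optimised at B3LYP-D3(BJ)/def2-SVP, the saddle point's and those of the minima on both sides, the barrier in electronic energy with zero-point energy above the complex of the two partners in the gas phase comes to 15.5 kcal/mol at B3LYP-D3(BJ)/def2-SVP, 15.4 kcal/mol at B3LYP/6-31G(d), 18.1 kcal/mol at ωB97X-D/def2-SVP, 19.3 kcal/mol at ωB97X-D/def2-TZVP and 17.5 kcal/mol at ωB97M-V/def2-TZVP. The blind forecast of 15.0 kcal/mol for the barrier in electronic energy with zero-point energy above the complex of the two partners at ωB97M-V/def2-TZVP//B3LYP-D3(BJ)/def2-SVP in the gas phase lies 2.5 kcal/mol under the calculated value.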